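A: The forecaster could see the structures, the level, the medium and the bonds that change, and it could see no number of the calculation.

B: Then begin with the drawing.

A: The step as drawn is `CN1[CH2:8][C:6](c2ccc(F)cc2)=[C:1](C)[CH2:7]1>>Cn1[cH:8][c:6](-c2ccc(F)cc2)[c:1](C)[cH:7]1.[H][H]`.

B: What kind of step is that?

A: As drawn, from left to right, this step is a loss of dihydrogen from a five-membered ring (a 1,4-elimination across the ring).

B: Walk me through the atoms.

A: The five-membered ring carries a methyl group on its nitrogen. C8 and C7 flank that nitrogen, and both are saturated carbons, with H8 on C8 and H7 on C7. C6 bears the fluorophenyl group and C1 bears a methyl group, and these two carbons share the ring double bond. H8-C8 and C7-H7 break and H8-H7 forms in the same step.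

B: What did the forecaster make of the barrier?

A: The forecaster reasoned that both carbon-hydrogen bonds had to be stretched a good way before H8-H7 could pay anything back. It expected the nitrogen lone pair to give some help. The barrier estimate would rest on those two arguments.

B: And the geometry of the saddle point?

A: The forecaster pictured a fairly symmetric structure with the breaking bonds clearly stretched and H8-H7 short of its final length. It argued that the amount of bond reorganization should keep the transition state central.

B: Let us have the energy.

A: Unless something else is named, an energy here is an electronic energy at M06-2X/def2-TZVP on geometries from B3LYP-D3(BJ)/def2-SVP in the gas phase, and a barrier is counted from the reactant at its lowest located minimum. The calculation gives a barrier in electronic energy above the reactant at its lowest located minimum at M06-2X/def2-TZVP//B3LYP-D3(BJ)/def2-SVP in the gas phase that comes to 49.1 kcal/mol. The blind forecast of 47.0 kcal/mol for the barrier in electronic energy above the reactant at its lowest located minimum at M06-2X/def2-TZVP//B3LYP-D3(BJ)/def2-SVP in the gas phase was 2.1 kcal/mol too low.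

B: Now the forming bond, please.

A: For the two hydrogens the computed path has an H8-H7 distance of 0.76 Å at the product end of the path and an H8-H7 distance of 1.11 Å at the transition state. The forecast of 1.02 Å for H8-H7 was 0.09 Å too short, which counts as a hit.

B: What about the carbon-hydrogen bond on C8?

A: It stands at an H8-C8 distance of 1.12 Å at the reactant end of the path and at an H8-C8 distance of 1.50 Å at the transition state. The forecast of 1.45 Å for H8-C8 was 0.05 Å too short, which counts as a hit.

B: And the one on C7?

A: There the optimised structures have a C7-H7 distance of 1.12 Å at the reactant end of the path and a C7-H7 distance of 1.52 Å at the transition state. H8-C8 at the transition state, 1.50 Å, and C7-H7, 1.52 Å, are about the same.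

B: What else describes the saddle point?

A: By bond order is meant the Wiberg bond order in the IAO basis, by charge the IAO charge, at B3LYP-D3(BJ)/def2-SVP. The three reacting bonds show a bond order of 0.40 for H8-H7 at the transition state, a bond order of 0.48 for H8-C8 and a bond order of 0.47 for C7-H7. Around the ring the computed structure has a bond order of 1.17 for C8-C6, a bond order of 1.20 for C1-C7 and a bond order of 1.55 for C6-C1.

B: How do the two departing hydrogens look?

A: One appears as H8 with a charge of 0.09 e at the reactant end of the path and H8 with a charge of -0.02 e at the transition state. The other appears as H7 with a charge of 0.09 e at the reactant end of the path and H7 with a charge of -0.03 e at the transition state.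

B: Is the change spread over stages?

A: The path has a single stage. At the transition state, C7-H7 and H8-C8 are about equally far along.

B: Where does that leave the saddle point on the path?

A: On average the three forming and breaking bonds stand at 45% of their change in bond order at the transition state. The blind forecast that the transition state would be central holds: the saddle point is central.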